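The question is which bonds are made and broken in `COC(=O)[c:1]1[n:6][n:8][n:3](C(F)(F)F)[n:4]1>>COC(=O)[C:1]#[N+:4][N-:3]C(F)(F)F.[N:6]#[N:8]`, and what stands on each side of the step. The step drawn here, read from left to right, is a loss of dinitrogen from a 2-substituted tetrazole to a nitrile imine.

Two bonds break, C1-N6 and N3-N8, and no bond forms between atoms that are unbonded in the reactant. On the left stands one molecule, a tetrazole: a five-membered ring of one carbon and four nitrogen atoms, drawn with no formal charge. Its ring atoms run C1, N6, N8, N3, N4, and N4 is bonded back to C1. C1 carries a methyl ester group, attached through the carbonyl carbon, and N3 carries a trifluoromethyl group. The two bonds that break lie on either side of the pair N6 and N8, one at each atom of the pair. On the right stand two molecules. One is dinitrogen, made of N6 and N8, with N8-N6 drawn as a triple bond. The other is the nitrile imine, an open chain with C1, N4 and N3 in that order. There C1-N4 is drawn as a triple bond, N4 bears a formal positive charge and N3 a formal negative charge, and the chain is neutral overall.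

Reaction energies are differences between the separate, relaxed molecules of the two sides; all energies are electronic energies in the gas phase; the two levels differ in how the energy is computed, not in the structures: the geometries are those of B3LYP-D3(BJ)/def2-SVP. At M06-2X/def2-TZVP this step's reaction energy is 5.7 kcal/mol; at ωB97M-V/def2-TZVP it is 9.7 kcal/mol: the reaction energy shifts by +4.0 kcal/mol. In this class, with 274 steps counted, the shift has its median at +3.6 kcal/mol; +3.0 kcal/mol to +5.4 kcal/mol holds eight of ten; this step is among those counted and lies inside that span. With a further step of this class in hand, the class's rule gives that step's reaction energy at ωB97M-V/def2-TZVP as the one at M06-2X/def2-TZVP plus 3.6 kcal/mol, with a margin of 1.8 kcal/mol, as far as that span reaches from the median; the margin is on the shift between the two levels alone, not on how accurate either level is. Applied to this step, the rule turns 5.7 kcal/mol into 9.3 kcal/mol (plus 3.6 kcal/mol); at ωB97M-V/def2-TZVP the calculation gives 9.7 kcal/mol, a gap of 0.4 kcal/mol, inside the margin.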